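In `s1cc(C(=O)N)nc1[C@H]1[C@H:6](NC(C)=O)[C@H:1]([C@H](O1)CO)[O:8][C:2](C)=[O:5]>>NC(c1nc([C@@H]2O[C@@H]([CH:1]=[C:6]2NC(C)=O)CO)sc1)=O.[O:8]=[C:2]([OH:5])C` three bonds have to be made or broken: O5-H6 forms, and C1-O8 and C6-H6 break.

Read left to right, the step is a loss of acetic acid from an acetate.

Which groups sit on the reacting atoms? The reactant is built on a five-membered ring that holds one oxygen. C1 and C6 are neighbours in that ring. C6 carries H6 and the nitrogen of an acetamide group. C1 carries a hydrogen and O8, the oxygen through which the acetate is attached. In that acetate, C2 bears O8, the carbonyl oxygen O5 and a methyl group. The ring carbon next to C6 bears a thiazole ring with a carboxamide group, and the ring carbon next to C1 bears a hydroxymethyl group.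

What else changes in the drawn bonds? C6-C1 becomes a double bond. C2-O5 falls to a single bond, and O8-C2 becomes double. In the acetic acid, the former H6 sits on O5, and O8 is the carbonyl oxygen.

How long are the three bonds that form or break at the saddle point? In the reactant the calculation returns C1-O8 measuring 1.44 Å at the path's reactant end and a C6-H6 distance of 1.09 Å at the reactant end of the path. The optimised transition state has 1.24 Å for O5-H6 and 1.97 Å for C1-O8 and 1.39 Å for C6-H6. In the products there is an O5-H6 distance of 0.98 Å at the path's end.

What bonding do those distances carry? Here GFN2-xTB yielded the Wiberg bond orders. The three bonds in question have an O5-H6 bond order of 0.43 at the transition state, a C1-O8 bond order of 0.33 and a C6-H6 bond order of 0.38.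

And what of the bonds in the ring and the acetate, whose drawn orders differ between the two sides? The saddle point has a C6-C1 bond order of 1.33, beside a C2-O5 bond order of 1.39 and an O8-C2 bond order of 1.50.

How high is the barrier, and where does the step finish? For these two questions, numbers mean gas-phase free energy (low modes after Grimme, 1 atm and 298 K), measured from the minimum on the reactant side.

Behind both energies and geometries stands OrbMol v2 (a neural network potential). The potential approximates ωB97M-V with def2-TZVPD. A small network taught on like steps at the potential's target DFT level adjusted the electronic energies and left the geometries unchanged.

This step has a 44.2 kcal/mol barrier. The path started from a single initial conformer.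

For the step as a whole, the calculation shows a 3.6 kcal/mol reaction energy, between the path's two minima, the products lying together as one complex. The drawing leaves out a hydrogen bond from the former H6 to a ring nitrogen, present at the end. Not drawn is a hydrogen bond at the end, from a hydrogen on nitrogen to O5. Thermal terms were taken from the uncorrected potential.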